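`CC(=O)OC[N+:8](=[CH2:2])[B-:5](F)(F)[CH2:4]/[CH:7]=[CH:1]/C`

C1-C2 to make, C4-B5 to break: those are the two bonds you have to find in `CC(=O)OC[N+:8](=[CH2:2])[B-:5](F)(F)[CH2:4]/[CH:7]=[CH:1]/C>>CC(=O)OC[N:8]([CH2:2][C@H:1](C)[CH:7]=[CH2:4])[B:5](F)F`. As drawn, from left to right, this step is a transfer of the allyl group from boron to the imine carbon within the adduct of an allylborane with an imine, over a ring of six, giving an aminoborane. What do you see in the reactant? N8 carries a formal plus charge and is double-bonded to C2, a methylene end. N8 also bears an acetoxymethyl group and is bonded to B5. B5 carries the formal minus charge and two fluorines, and its fourth bond goes to C4. What hangs on C4? It is a methylene carbon joined to C7, and C7 is double-bonded to C1, drawn trans, with a methyl group on C1. And the product? Neither N8 nor B5 carries a formal charge there, and B5 holds two fluorines and N8. N8-C2 drops to a single bond. C7-C4 rises to a double bond, which gives a vinyl group with C4 as its methylene end, and C1-C7 drops to a single bond. What does C1 carry in the product? It has a hydrogen, the methyl group, C7 and C2: a stereocentre, drawn with one defined configuration. No structure was relaxed in a solvent model: each such model acts on the gas-phase geometries as they are; the barriers told here are electronic energies, all at B3LYP-D3(BJ)/def2-SVP; every barrier is taken from the reactant at its lowest located minimum. For this step a barrier of 2.8 kcal/mol in the gas phase stands beside one of 3.7 kcal/mol in a conductor-like polarizable continuum model of toluene, a shift of +0.9 kcal/mol with the change of medium. Taking the 192 counted steps of the class together, the shifts centre on a median of +1.1 kcal/mol, with eight of ten inside +0.6 kcal/mol to +1.8 kcal/mol; this step, itself counted, lies within that span. Where a further step of this class comes in, the estimate of the barrier in the conductor-like model of toluene is the value in the gas phase plus 1.1 kcal/mol; the margin that goes with the estimate is 0.7 kcal/mol, the farthest that the span runs from its median; the margin is as wide as the shift scatters in the class and says nothing of a model's accuracy; at 0.7 kcal/mol the margin is over half of the median's 1.1 kcal/mol: the rule says which way the barrier shifts rather than how far. With this step's own numbers the rule reads 2.8 kcal/mol plus 1.1 kcal/mol, or 3.9 kcal/mol; in the conductor-like model of toluene the calculation finds 3.7 kcal/mol, so that 0.2 kcal/mol lies between the two, inside the margin; with nothing added the gap would be 0.9 kcal/mol.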